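`CN(C)[Si:2]N(C)C.CC[SiH3:9]`

Notes to self on one saddle point, read at several levels. Start with the drawing. Si2 carries two dimethylamino groups and nothing else: two neighbours, both nitrogen, and each nitrogen has two methyl groups of its own. Si9 carries an ethyl group, two hydrogens that stay put in this step, and H9. The whole step as drawn: `CN(C)[Si:2]N(C)C.CC[SiH3:9]>>CC[SiH2:9][SiH:2](N(C)C)N(C)C`. Compare the two sides atom by atom. Si2-Si9 forms, Si2-H9 forms, and Si9-H9 breaks. So two bonds form and one breaks, and H9 ends up on Si2. Si2 goes from two neighbours to four. Si9 has four neighbours on both sides, with Si2 in the place of H9. As drawn, from left to right, this step is an insertion of a silylene into the Si-H bond of a hydrosilane. The silylene in this step bears two groups bonded through nitrogen on its silicon.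

Now the energy of this change. The saddle point and the minima on both sides were optimised at B3LYP-D3(BJ)/def2-SVP, and every other level below is a single point on those geometries. Three things stay open. How high is the barrier at the geometry's own level? What does each other level give for the barrier and for the reaction energy? How far does each barrier sit from the starting value?

What follows is electronic energy at B3LYP-D3(BJ)/def2-SVP in the gas phase, with each barrier counted from the separated molecules, wherever nothing else is named. The calculation starts me off with a barrier that comes to 23.4 kcal/mol in electronic energy above the separated molecules at B3LYP-D3(BJ)/def2-SVP in the gas phase. For the reaction as a whole, the same structures yield a reaction energy that comes to -29.1 kcal/mol in electronic energy between the separate, relaxed molecules of the two sides at B3LYP-D3(BJ)/def2-SVP in the gas phase.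

Take the dispersion term away, and the saddle point comes out with a barrier that comes to 28.9 kcal/mol in electronic energy above the separated molecules at B3LYP/def2-SVP//B3LYP-D3(BJ)/def2-SVP in the gas phase. The two sides of the reaction are then separated by a reaction energy that comes to -21.6 kcal/mol in electronic energy between the separate, relaxed molecules of the two sides at B3LYP/def2-SVP//B3LYP-D3(BJ)/def2-SVP in the gas phase. Worth writing down as its own line: at B3LYP-D3(BJ)/def2-SVP, in electronic energy, the D3(BJ) dispersion term lowers the barrier, counted from the separated molecules, by 5.5 kcal/mol.

Now a different pairing of functional and basis set, on the same structures. Next comes a barrier that comes to 25.6 kcal/mol in electronic energy above the separated molecules at M06-2X/6-311+G(d,p)//B3LYP-D3(BJ)/def2-SVP in the gas phase. Beside it I note a reaction energy that comes to -26.4 kcal/mol in electronic energy between the separate, relaxed molecules of the two sides at M06-2X/6-311+G(d,p)//B3LYP-D3(BJ)/def2-SVP in the gas phase. Against the starting value, going from B3LYP-D3(BJ)/def2-SVP to M06-2X/6-311+G(d,p)//B3LYP-D3(BJ)/def2-SVP, in electronic energy in the gas phase, raises the barrier, counted from the separated molecules, by 2.2 kcal/mol.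

One pairing remains in my notes. Here the saddle point has a barrier that comes to 21.6 kcal/mol in electronic energy above the separated molecules at ωB97X-D/def2-TZVP//B3LYP-D3(BJ)/def2-SVP in the gas phase. The reaction itself comes with a reaction energy that comes to -31.1 kcal/mol in electronic energy between the separate, relaxed molecules of the two sides at ωB97X-D/def2-TZVP//B3LYP-D3(BJ)/def2-SVP in the gas phase. And against the starting value, going from B3LYP-D3(BJ)/def2-SVP to ωB97X-D/def2-TZVP//B3LYP-D3(BJ)/def2-SVP, in electronic energy in the gas phase, lowers the barrier, counted from the separated molecules, by 1.8 kcal/mol.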